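`CN1[CH2:4][CH:1]=[C:3](Oc2ccccc2)[CH2:6]1`

Start with what stands on the ring as drawn. The ring nitrogen carries a methyl group, and its two ring neighbours are C4 and C6, each a methylene carbon with two hydrogens. C6 is bonded to C3, which carries the phenoxy group through oxygen. C4 is bonded to C1, which carries one hydrogen, and C1 and C3 share the ring double bond. So the two hydrogens in play, H4 on C4 and H6 on C6, are on the carbons next to nitrogen, and C6 is also next to the carbon with the phenoxy group. The step as drawn: `CN1[CH2:4][CH:1]=[C:3](Oc2ccccc2)[CH2:6]1>>Cn1[cH:4][cH:1][c:3](Oc2ccccc2)[cH:6]1.[H][H]`. The step drawn here, read from left to right, is a loss of dihydrogen from a five-membered ring (a 1,4-elimination across the ring).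

Count what has to change. H4-C4 and C6-H6 break, and H4-H6 forms. In the ring, C4-C1 and C3-C6 rise to double bonds, and C1-C3 drops to a single bond. The saddle point for this change and the minima on both sides were optimised at B3LYP-D3(BJ)/def2-SVP in the gas phase. The other three levels, M06-2X/def2-TZVP, ωB97M-V/def2-TZVP and ωB97X-D/def2-SVP, are single points on those same structures. Three things are open. How high is the barrier at each level? How far apart do the levels put it? And what energy separates the two sides of the equation?

What follows is electronic energy at B3LYP-D3(BJ)/def2-SVP in the gas phase wherever nothing else is named, with each barrier counted from the reactant at its lowest located minimum. Take the shifts one level at a time. In electronic energy in the gas phase, the change from B3LYP-D3(BJ)/def2-SVP to M06-2X/def2-TZVP//B3LYP-D3(BJ)/def2-SVP raises the barrier, counted from the reactant at its lowest located minimum, by 3.6 kcal/mol. The next level shares its basis set with that one. In electronic energy in the gas phase, the change from B3LYP-D3(BJ)/def2-SVP to ωB97M-V/def2-TZVP//B3LYP-D3(BJ)/def2-SVP raises the barrier, counted from the reactant at its lowest located minimum, by 2.8 kcal/mol. The third level has the basis set of the geometry's own level. In electronic energy in the gas phase, the change from B3LYP-D3(BJ)/def2-SVP to ωB97X-D/def2-SVP//B3LYP-D3(BJ)/def2-SVP raises the barrier, counted from the reactant at its lowest located minimum, by 3.5 kcal/mol.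

For this saddle point, each level carries its own barrier height, and a reader of a paper meets only one of them at a time. Keeping the structures of the saddle point and of the minima on both sides as B3LYP-D3(BJ)/def2-SVP gave them, the barrier in electronic energy above the reactant at its lowest located minimum in the gas phase is 47.0 kcal/mol at B3LYP-D3(BJ)/def2-SVP, 50.6 kcal/mol at M06-2X/def2-TZVP, 49.8 kcal/mol at ωB97M-V/def2-TZVP and 50.6 kcal/mol at ωB97X-D/def2-SVP.

Now the two sides of the equation. Comparing the starting ring with the new ring plus dihydrogen, the calculation arrives at a 7.3 kcal/mol reaction energy in electronic energy between the separate, relaxed molecules of the two sides at B3LYP-D3(BJ)/def2-SVP in the gas phase. Beside it stands a 7.4 kcal/mol reaction energy in electronic energy between the separate, relaxed molecules of the two sides at M06-2X/def2-TZVP//B3LYP-D3(BJ)/def2-SVP in the gas phase. Next comes a 9.5 kcal/mol reaction energy in electronic energy between the separate, relaxed molecules of the two sides at ωB97M-V/def2-TZVP//B3LYP-D3(BJ)/def2-SVP in the gas phase. Then comes a 10.1 kcal/mol reaction energy in electronic energy between the separate, relaxed molecules of the two sides at ωB97X-D/def2-SVP//B3LYP-D3(BJ)/def2-SVP in the gas phase.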